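At what point of its path does the saddle point of the step `CC[C:6](C(=O)OC)=[N+:8]=[N-:3].FC(F)(F)[C:2]#[CH:7]>>CC[C@:6]1(C(=O)OC)[N:8]=[N:3][CH:7]=[C:2]1C(F)(F)F` lie, and where does that stand among the steps of its class?

The bonds to be made are C6-C2 and N3-C7, two new single bonds between the two molecules. C6-N8 drops to a single bond, and C2-C7 passes from the triple bond of the alkyne to the double bond of the product; no bond breaks. As drawn, from left to right, this step is a 1,3-dipolar cycloaddition of a diazo compound to an alkyne.

The diazo compound offers a chain of three reacting atoms, C6, N8 and N3. C6 is the carbon of the diazo group and is double-bonded to N8; N8 carries the formal positive charge, and the terminal N3 carries the formal negative charge. Beside the diazo group, C6 bears two substituents: an ethyl group, attached through its methylene end, and a methyl ester, attached through its carbonyl carbon. The alkyne offers two reacting atoms, C2 and C7. C2 bears a trifluoromethyl group, and C7 bears one hydrogen.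

As drawn, the ends pair up in one way: the diazo carbon C6 joins the alkyne carbon that holds the trifluoromethyl group, C2, and the terminal nitrogen N3 joins the alkyne carbon that holds the hydrogen, C7. The product is a ring of five atoms, running C6, N8, N3, C7, C2 and back to C6. In it N8-N3 is drawn as a double bond, as it is in the diazo compound, and the formal charges are gone. C7 and C2 now carry the carbon-carbon double bond of the ring, C7 with its hydrogen and C2 with its trifluoromethyl group. C6 keeps the ethyl group and the ester, its bond to N8 is now single, and it is bonded to four atoms other than hydrogen: the methylene carbon, the carbonyl carbon, N8 and C2. It is drawn as a stereocentre. The trifluoromethyl group thus stands on the ring atom next to C6. At the saddle point the reacting atoms form a ring of five atoms, and the question to settle is how far the forming bonds C6-C2 and N3-C7 have come there.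

How far a bond has come means the share that it has made of its change in Wiberg bond order between the path's two ends; energies are electronic, at B3LYP-D3(BJ)/def2-SVP, in the gas phase, counted from the complex of the two partners. 15.7 kcal/mol up to the saddle point, -44.4 kcal/mol from end to end of the path. At the saddle point C6-C2 measures 2.29 Å (bond order 0.28) and N3-C7 measures 2.21 Å (bond order 0.30). At the saddle point the two forming bonds have come 27% of their way on the mean; its class, 233 steps computed alike, has a median of 27%, with eight of ten from 23% to 30%: this step lies inside that span. Cut in two at their median reaction energy, -44.0 kcal/mol, these steps part so: the more downhill half has its saddle points at a median of 25%, the other half at 28%: in this class the bonds have come less far at the saddle points of the more downhill steps; this step is of the more downhill half. Three classes computed alike, in the order of their median reaction energies, each with that median and with the median of how far the bonds have come at its saddle points: this step's own class, 233 steps: -44.0 kcal/mol, 27%; 142 steps of the kind a loss of carbon dioxide from a beta-lactone ([2+2] cycloreversion to an alkene): -14.7 kcal/mol, 59%; 90 steps of the kind a retro-Diels-Alder loss of an alkyne from a 7-oxanorbornadiene to a furan: +11.2 kcal/mol, 60%. Eight of ten or more of the steps of this step's class keep within 4 points of its median; allow for as much on a next step of the class; less far the more downhill that next step is.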